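Notes on a pair: the 4-(methoxycarbonyl)phenyl member, `COC(=O)c1ccc([C:2]#[N+:3][CH-:8][C:5](C)=[CH2:4])cc1>>COC(=O)c1ccc([C:2]2=[N:3][CH:8]=[C:5](C)[CH2:4]2)cc1`, and the 3-nitrophenyl member, `C[C:5](=[CH2:4])[CH-:8][N+:3]#[C:2]c1cccc([N+](=O)[O-])c1>>C[C:5]1=[CH:8][N:3]=[C:2](c2cccc([N+](=O)[O-])c2)[CH2:4]1`.

Each of the two reactions drawn here, read from left to right, is a 1,5-electrocyclisation of a C-vinyl nitrile ylide.

What stays the same in both: the chain of five atoms C2, N3, C8, C5, C4 and all the bond changes along it. In each reactant, C2 is triply bonded to N3, which carries the formal plus charge. N3 is singly bonded to C8, which bears one hydrogen and the formal minus charge. C5 carries a methyl group and is doubly bonded to C4, the methylene end of the chain.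

The new bond is C2-C4, joining the two ends of the chain and closing the ring. C5-C4 drops to a single bond, and C8-C5 rises to a double bond. C2-N3 goes from triple to double as drawn. Nothing breaks outright.

The one group that changes is the aryl group on C2, an atom that gains a bond. In the 4-(methoxycarbonyl)phenyl member, that ring has a methyl ester para to the carbon bonded to C2. In the 3-nitrophenyl member, it has a nitro group meta to that carbon. Each of these two substituents is further off from the reacting atoms, out on the aryl ring.

Both products are neutral five-membered rings holding one nitrogen. In them, the aryl group stays on C2, the methyl group stays on C5, and C4 is a methylene between C2 and C5.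

Two barriers that lie 1.0 kcal/mol or less apart count as too close to call; electronic energy and the gas phase hold for every barrier here; both levels are asked on one set of geometries, optimised at B3LYP-D3(BJ)/def2-SVP; the two barriers have one kind of zero: the reactant at its lowest located minimum.

At B3LYP-D3(BJ)/def2-SVP, the 4-(methoxycarbonyl)phenyl member has a barrier of 12.6 kcal/mol and the 3-nitrophenyl member one of 11.2 kcal/mol; between the two lies a gap of 1.4 kcal/mol, the 3-nitrophenyl member being the lower.

At B3LYP-D3(BJ)/def2-TZVP one finds a barrier of 12.2 kcal/mol for the 4-(methoxycarbonyl)phenyl member and of 10.8 kcal/mol for the 3-nitrophenyl member; the 3-nitrophenyl member's is the lower by 1.4 kcal/mol.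

The barriers move by -0.4 kcal/mol for the 4-(methoxycarbonyl)phenyl member and by -0.4 kcal/mol for the 3-nitrophenyl member between B3LYP-D3(BJ)/def2-SVP and B3LYP-D3(BJ)/def2-TZVP: taken as the 3-nitrophenyl member's barrier less the 4-(methoxycarbonyl)phenyl member's, the gap is -1.4 kcal/mol before the change and after, no move to the tenth.

With 112 pairs of 98 reactions of this class counted, barriers move by 0.5 kcal/mol in the median, gaps by 0.2 kcal/mol, each taken without its sign; in eight of ten pairs the gap moves by 0.5 kcal/mol at most; of the 57 pairs whose gap is called at B3LYP-D3(BJ)/def2-SVP, the order is kept at B3LYP-D3(BJ)/def2-TZVP by 51, turned round by none and too close to call for 6; this pair is among those counted.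

Should a further pair of this class come up, take the gap at B3LYP-D3(BJ)/def2-SVP as the estimate of the gap at B3LYP-D3(BJ)/def2-TZVP, usually to within 0.5 kcal/mol; a single barrier is another matter: its median move, 0.5 kcal/mol, is at least twice the gap's, 0.2 kcal/mol; these numbers are on the change of level alone, not on how true either level is.

This pair's own move of the gap, 0.0 kcal/mol, lies within the 0.5 kcal/mol of eight in ten; and the order stands: the lower barrier is the 3-nitrophenyl member's at B3LYP-D3(BJ)/def2-SVP and at B3LYP-D3(BJ)/def2-TZVP.

How often such an estimate holds was counted on some computed cases of the class; for further cases it may hold less often.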